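In `C[C:4](=[CH2:1])[O:9][CH2:2]/[CH:5]=[CH:8]/C1CC1>>C[C:4]([CH2:1][C@@H:8](C1CC1)[CH:5]=[CH2:2])=[O:9]` the bond to be made is C1-C8 and the bond to be broken is O9-C2. The atoms C1, C8, O9 and C2 all belong to one molecule, so the step is a rearrangement: the reactant `C=C(C)OC/C=C/C1CC1` and the product `C=C[C@@H](CC(C)=O)C1CC1` hold the same atoms.

Read along the reactant. C1 is the methylene end of a carbon-carbon double bond, and C4, the other carbon of that double bond, carries a methyl group and O9. O9 is an ether oxygen, joined on its other side to the methylene carbon C2. C2 is bonded to C5, and C5 is doubly bonded to C8, which bears a cyclopropyl group. The double bond C5-C8 is drawn trans, with C2 and the cyclopropyl group on opposite sides. The reactant is thus an allyl vinyl ether, and its chain runs C1, C4, O9, C2, C5, C8, with C1 and C8 as the two ends that must meet.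

The four remaining bonds of that chain change order. C4-O9 rises to a double bond, and O9 is then the oxygen of a ketone. C1-C4 drops to a single bond. C2-C5 rises to a double bond, and C2 is then the methylene end of a vinyl group. C5-C8 drops to a single bond.

In the product, C4 carries the methyl group, O9 and C1. C8 carries four different groups: a hydrogen, the cyclopropyl group, the vinyl group and C1. It is a stereocentre, drawn in a single configuration, and the reactant has none. The three-membered ring of the cyclopropyl group stays intact on both sides of the arrow, and neither structure bears a formal charge. The calculation finds a boat for the transition state, where the reacting atoms form a ring of six atoms.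

Energies are electronic, at B3LYP-D3(BJ)/def2-SVP; the barrier is counted from the minimum at the reactant end of the path; each number in a solvent rests on single points at the gas-phase geometries and is set against the gas phase; 0.5 kcal/mol or less counts as about the same. For this step the calculation gives a barrier of 28.9 kcal/mol in the gas phase. Acetonitrile lowers the barrier by 1.8 kcal/mol in the conductor-like model and lowers it by 1.1 kcal/mol in SMD. Toluene lowers the barrier by 1.0 kcal/mol in the conductor-like model and lowers it by 0.5 kcal/mol in SMD: the second counts as about the same as in the gas phase. Of the two solvents in the conductor-like model, acetonitrile gives the lower barrier, by 0.8 kcal/mol. The charges are IAO charges. The labelled atoms are, as drawn, the methylene carbons C1 and C2, the carbons C4, C5 and C8, and the oxygen O9: C1-C8 forms, O9-C2 breaks, C4-O9 rises to a double bond, C2-C5 rises to a double bond, C1-C4 drops to a single bond and C5-C8 drops to a single bond. At the transition state the labelled atoms bear 0.18 e more charge, signs aside, than at the reactant end of the path. In every 100 of the 2,962 steps computed alike whose labelled atoms bear over 0.10 e more charge, signs aside, at the transition state, acetonitrile in the conductor-like model lowers the barrier in 71, raises it in 9 and leaves it about the same in 20: this step belongs to the 71 with the lower barrier; in SMD acetonitrile lowers this step's barrier.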